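The aryl azide `Fc1cccc([N:2]=[N+:8]=[N-:7])c1` carries its ring on N2, with the fluorine meta to the azide, while N8 is the central nitrogen and N7 the terminal one. In the alkene `C/[CH:1]=[CH:9]\CC#N`, C1 bears a methyl group and C9 a cyanomethyl group, which places the cyano group one saturated carbon away from C9. Each alkene carbon also keeps one hydrogen. The step as drawn is `Fc1cccc([N:2]=[N+:8]=[N-:7])c1.C/[CH:1]=[CH:9]\CC#N>>C[C@@H:1]1[N:2](c2cccc(F)c2)[N:8]=[N:7][C@@H:9]1CC#N`.

The step drawn here, read from left to right, is a 1,3-dipolar cycloaddition of an azide to an alkene. N2-C1 and N7-C9 are the new bonds, while C1-C9 and N2-N8 each drop to a single bond. The product holds a five-membered ring of three nitrogens and two carbons.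

The forecaster judged this internal alkene a sluggish partner for an aryl azide. It reasoned that the cyano group would exert only a mild inductive pull. The forecaster expected the fluorine to give only a small electronic push. The barrier was therefore expected to be high. The forecaster reasoned that two sigma bonds would replace two pi bonds, so the reaction should release energy. It expected the nitrogen-nitrogen double bond kept in the product to leave a moderate driving force.

How high is the step? Here the level is ωB97M-V/def2-TZVP//B3LYP-D3(BJ)/def2-SVP in the gas phase, energies are told in electronic energy and a barrier is measured from the separated molecules, save where something else is named. The calculation gives a 17.7 kcal/mol barrier at ωB97M-V/def2-TZVP//B3LYP-D3(BJ)/def2-SVP in the gas phase, in electronic energy, above the separated molecules. The blind forecast of 24.0 kcal/mol for the barrier in electronic energy above the separated molecules at ωB97M-V/def2-TZVP//B3LYP-D3(BJ)/def2-SVP in the gas phase lies 6.3 kcal/mol over the calculated value.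

That figure is one choice of energy among several. Zero-point energy is the vibrational energy that a molecule retains even in its lowest vibrational state. With that term included, the step has an 18.9 kcal/mol barrier at ωB97M-V/def2-TZVP//B3LYP-D3(BJ)/def2-SVP in the gas phase, in electronic energy with zero-point energy, above the separated molecules. The enthalpy scale shows an 18.2 kcal/mol barrier at ωB97M-V/def2-TZVP//B3LYP-D3(BJ)/def2-SVP in the gas phase, in enthalpy, above the separated molecules. Free energy brings a 32.7 kcal/mol barrier at ωB97M-V/def2-TZVP//B3LYP-D3(BJ)/def2-SVP in the gas phase, in free energy (harmonic, 1 atm), above the separated molecules. The treatment of the low modes gives a 33.3 kcal/mol barrier at ωB97M-V/def2-TZVP//B3LYP-D3(BJ)/def2-SVP in the gas phase, in free energy (low modes after Grimme, 1 atm), above the separated molecules. A change of standard state leads to a 30.9 kcal/mol barrier at ωB97M-V/def2-TZVP//B3LYP-D3(BJ)/def2-SVP in the gas phase, in free energy (harmonic, 1 M), above the separated molecules. Both changes in one figure give a 31.4 kcal/mol barrier at ωB97M-V/def2-TZVP//B3LYP-D3(BJ)/def2-SVP in the gas phase, in free energy (low modes after Grimme, 1 M), above the separated molecules.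

The method can be varied while the geometries stay fixed. Level after level on the same structures (the saddle point and the minima on both sides, from B3LYP-D3(BJ)/def2-SVP), the barrier in electronic energy above the separated molecules in the gas phase reads 11.1 kcal/mol at B3LYP-D3(BJ)/def2-SVP, 15.7 kcal/mol at B3LYP-D3(BJ)/def2-TZVP, 16.8 kcal/mol at ωB97X-D/6-311+G(d,p), 20.4 kcal/mol at ωB97X-D/def2-TZVP and 17.7 kcal/mol at ωB97M-V/def2-TZVP. Set against the geometry's own level, from B3LYP-D3(BJ)/def2-SVP to B3LYP-D3(BJ)/def2-TZVP//B3LYP-D3(BJ)/def2-SVP the barrier, counted from the separated molecules, rises by 4.6 kcal/mol; both barriers are in electronic energy in the gas phase. In a second comparison, from B3LYP-D3(BJ)/def2-SVP to ωB97X-D/6-311+G(d,p)//B3LYP-D3(BJ)/def2-SVP the barrier, counted from the separated molecules, rises by 5.7 kcal/mol; both barriers are in electronic energy in the gas phase. In a third, from B3LYP-D3(BJ)/def2-SVP to ωB97X-D/def2-TZVP//B3LYP-D3(BJ)/def2-SVP the barrier, counted from the separated molecules, rises by 9.3 kcal/mol; both barriers are in electronic energy in the gas phase.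

Continuum media come last, in four treatments. In the first, at B3LYP-D3(BJ)/def2-SVP, in electronic energy, a conductor-like polarizable continuum model of acetonitrile in place of the gas phase raises the barrier, counted from the separated molecules, by 2.2 kcal/mol. In the second, at B3LYP-D3(BJ)/def2-SVP, in electronic energy, the SMD (solvation model based on density) continuum model of acetonitrile in place of the gas phase moves the barrier, counted from the separated molecules, by 1.0 kcal/mol: the two values count as about the same. In the third, at B3LYP-D3(BJ)/def2-SVP, in electronic energy, a conductor-like polarizable continuum model of toluene in place of the gas phase raises the barrier, counted from the separated molecules, by 1.3 kcal/mol. In the fourth, at B3LYP-D3(BJ)/def2-SVP, in electronic energy, the SMD (solvation model based on density) continuum model of toluene in place of the gas phase moves the barrier, counted from the separated molecules, by 0.5 kcal/mol: the two values count as about the same.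

Where does the step lead? The ring closure ends at a -32.8 kcal/mol reaction energy at ωB97M-V/def2-TZVP//B3LYP-D3(BJ)/def2-SVP in the gas phase, in electronic energy, between the separate, relaxed molecules of the two sides. The path spans a -23.4 kcal/mol reaction energy at ωB97M-V/def2-TZVP//B3LYP-D3(BJ)/def2-SVP in the gas phase, in electronic energy, between the minima at the two ends of the path. The path also spans a -18.9 kcal/mol reaction energy at B3LYP-D3(BJ)/def2-SVP in the gas phase, in electronic energy, between the minima at the two ends of the path. The blind forecast of -30.0 kcal/mol for the reaction energy in electronic energy between the separate, relaxed molecules of the two sides at ωB97M-V/def2-TZVP//B3LYP-D3(BJ)/def2-SVP in the gas phase lies 2.8 kcal/mol over the calculated value.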